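`[CH2:9]=[N+:2]=[N-:7].C[C:5]#[C:4]c1cccc(C#N)c1`

One group separates these two reactions: the substituent on C4 of the triple bond. In the 3-cyanophenyl member, C4 carries a carbon of a six-membered aromatic ring, and the cyano group stands on that ring. In the cyanomethyl member, C4 carries a methylene carbon, and the cyano group stands directly on it. The methyl group on C5 and the partner `C=[N+]=[N-]` are common to both.

The two reactions are drawn as `[CH2:9]=[N+:2]=[N-:7].C[C:5]#[C:4]c1cccc(C#N)c1>>C[C:5]1=[C:4](c2cccc(C#N)c2)[CH2:9][N:2]=[N:7]1` and `[CH2:9]=[N+:2]=[N-:7].C[C:5]#[C:4]CC#N>>C[C:5]1=[C:4](CC#N)[CH2:9][N:2]=[N:7]1`. In each, two bonds form: C9-C4 and N7-C5. The product holds a ring of five atoms, made up of C4, C5, N7, N2 and C9. C4-C5 is a triple bond on the left and a double bond on the right, and C9-N2 drops to a single bond. The varied group therefore sits directly on an atom that gains a new bond, and C5, the other alkyne carbon, is its neighbour's neighbour.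

How high is the barrier in each member? Energies are given in electronic energy at ωB97M-V/def2-TZVP//B3LYP-D3(BJ)/def2-SVP in the gas phase and a barrier is counted from the separated molecules, unless something else is named. In the calculation, from the cyanomethyl member to the 3-cyanophenyl member the barrier in electronic energy above the separated molecules at ωB97M-V/def2-TZVP//B3LYP-D3(BJ)/def2-SVP in the gas phase goes up by 1.7 kcal/mol, from 16.8 kcal/mol to 18.5 kcal/mol.

What do the two transition states look like? Bond orders are Wiberg bond orders in the IAO basis and charges are IAO charges, at B3LYP-D3(BJ)/def2-SVP. As for the position along the path, the transition state is early in both members.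

The group stands on C4. The bond to ask about next is C9-C4, the new bond at that atom. How far has it come in each member? Then comes N7-C5, at the far end of the triple bond: how far has that one come? And what charges sit on the four atoms that are joining up? The calculation finds that the two members are about the same in the share of its change in bond order that C9-C4 has made, the share of its change in bond order that N7-C5 has made, the charge on C9, the charge on N7, the charge on C4 and the charge on C5, all at the transition state.

Where does each reaction end, once the ring is closed and the molecules have relaxed? Here the members can be set side by side: the reaction energy in electronic energy between the separate, relaxed molecules of the two sides at ωB97M-V/def2-TZVP//B3LYP-D3(BJ)/def2-SVP in the gas phase for the cyanomethyl member, -57.1 kcal/mol, is lower than that for the 3-cyanophenyl member, -55.1 kcal/mol.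

Finally, how far does the barrier gap hang on the method? With the functional and basis set used for the geometries, the barrier in electronic energy above the separated molecules at B3LYP-D3(BJ)/def2-SVP in the gas phase for the cyanomethyl member, 13.4 kcal/mol, is lower than that for the 3-cyanophenyl member, 15.6 kcal/mol.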